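Which bonds change when this chlorinated ylide closes, and how high is its barrier?

Start with the groups as drawn in `C[C:2]#[N+:9][CH-:4][C:8](Cl)=[CH2:3]>>C[C:2]1=[N:9][CH:4]=[C:8](Cl)[CH2:3]1`: a methyl group sits on C2, a chlorine on C8 and a single hydrogen on C4, and C3 is a methylene end with two hydrogens.

The step drawn here, read from left to right, is a 1,5-electrocyclisation of a C-vinyl nitrile ylide.

Now read the reactant along its chain, whose reacting atoms run C2, N9, C4, C8, C3. C2 stands at one end. It bears the methyl group and no hydrogen, and a triple bond joins it to N9. N9 carries the formal positive charge and has two neighbours, C2 and C4. C4 carries the formal negative charge, so the two formal charges sit on adjacent atoms. A single bond joins C4 to C8. C8 bears the chlorine and no hydrogen, and a double bond joins it to C3, the other end of the chain. The reactant as a whole is neutral.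

Next, the bonds. One bond forms: C2-C3, which joins the two ends of the chain. No bond breaks. C2-N9 drops from a triple bond to a double bond. C8-C3 drops to a single bond. C4-C8 rises to a double bond. C4-N9 is drawn as a single bond on both sides of the arrow.

What is new in the product `C[C:2]1=[N:9][CH:4]=[C:8](Cl)[CH2:3]1` is a five-membered ring that holds one nitrogen and four carbons, with no formal charge on any atom. The methyl group now sits on a ring carbon doubly bonded to nitrogen, the chlorine sits on the new double bond to C4, and the methylene group is a ring member between two carbons.

In this class one molecule passes through the saddle point; level, geometries and harmonic frequencies: B3LYP-D3(BJ)/def2-SVP; an ideal gas, 298.15 K, 1 atm; barriers count from the reactant at its lowest located minimum. A Gibbs free energy of activation adds to the electronic barrier the changes in zero-point energy, thermal enthalpy and, times minus the temperature, entropy. This reaction's barrier: 14.2 kcal/mol in electronic energy, 15.2 kcal/mol in free energy; the correction is +1.0 kcal/mol. One molecule keeps its translation and nearly all its rotation: the entropy term alone comes to +1.8 kcal/mol. 66 reactions counted for the class: a median correction of +0.7 kcal/mol, four in five between -0.2 kcal/mol and +1.0 kcal/mol; here it lies at the upper end of that range. Among these reactions a correction of +0.7 kcal/mol brought the electronic barrier to the one in free energy, within a margin of 0.9 kcal/mol, in at least four cases in five. For this reaction the sum is 14.9 kcal/mol, the computed barrier 15.2 kcal/mol: a gap of 0.3 kcal/mol, inside the margin.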